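`C[CH:9]=[N+:5]=[N-:7].CO[C:2]#[C:8]C>>CO[C:2]1=[C:8](C)[N:7]=[N:5][C@H:9]1C`

`C[CH:9]=[N+:5]=[N-:7].C[C:8]#[C:2]C(F)(F)F>>C[C@@H:9]1[N:5]=[N:7][C:8](C)=[C:2]1C(F)(F)F`

The two reactions shown share their class: either one, taken from left to right as drawn, is a 1,3-dipolar cycloaddition of a diazo compound to an alkyne.

One swap separates the two: the methoxy member has a methoxy group on C2 of the alkyne, and the trifluoromethyl member has a trifluoromethyl group on that same carbon. The left-hand side of each holds two molecules. One is the diazo compound, where C9 carries a methyl group and a hydrogen and is joined to N5, which is joined to the terminal N7. The other is the alkyne, with its triple bond C2-C8 and a methyl group on C8. The right-hand side of each holds a single molecule, a five-membered ring of C2, C8, N7, N5 and C9. Two new bonds appear there: C9-C2 forms and N7-C8 forms. C9-N5 drops to a single bond. C2-C8 is a double bond on the right-hand side, where the left-hand side has a triple bond. The formal plus charge on N5 and the formal minus charge on N7 are gone. No drawn bond is lost outright. The varied group stands on C2 on both sides, directly on an atom whose bonds change, and C2 is one end of the new bond C9-C2.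

Which member has the lower, that is the more negative, reaction energy is said only for differences above 1.0 kcal/mol; in the solvent model no structure is relaxed again: reactants and products stand as optimised in the gas phase; either member's reaction energy is a difference between the separate, relaxed molecules of the two sides: right-hand side less left-hand side; only the medium changes; the reaction energies stay electronic and at B3LYP-D3(BJ)/def2-SVP.

In the gas phase the reaction energy of the methoxy member is -62.9 kcal/mol and that of the trifluoromethyl member -59.6 kcal/mol: the methoxy member is lower in reaction energy by 3.3 kcal/mol.

The methoxy member has a reaction energy of -63.9 kcal/mol in a conductor-like polarizable continuum model of toluene, the trifluoromethyl member one of -59.8 kcal/mol; the difference comes to 4.1 kcal/mol, and the lower value belongs to the methoxy member.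

Run the trifluoromethyl member's reaction forwards and the methoxy member's backwards, on paper: the energy of that exchange is the trifluoromethyl member's reaction energy less the methoxy member's.

As the medium changes, the methoxy member's reaction energy shifts by -1.0 kcal/mol, the trifluoromethyl member's by -0.2 kcal/mol; the difference between the two changes by 0.8 kcal/mol, from +3.3 kcal/mol to +4.1 kcal/mol.

For this class the count runs over 329 pairs, which draw on 315 reactions: a pair's difference changes by a median of 0.3 kcal/mol, against 0.5 kcal/mol for a reaction energy alone, both as sizes; in eight pairs out of ten the change is 0.8 kcal/mol or less; a lower member is named in the gas phase in 261 pairs; in the conductor-like model of toluene that member stays lower in 241, gives way in none, and the call is too close in 20; this pair was itself counted.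

In the case of one more pair from this class, the difference in the gas phase serves as the estimate in the conductor-like model of toluene, to within 0.8 kcal/mol eight times out of ten; the lower member stays the lower in 241 of 261 pairs that can be ranked; for a single reaction energy the median shift is 0.5 kcal/mol, above the difference's 0.3 kcal/mol yet under two times that; agreement between the two settings is counted; the accuracy of the continuum model is a separate matter.

For this pair the rule is off by 0.8 kcal/mol, a miss within the 0.8 kcal/mol that covers eight pairs in ten; and the methoxy member keeps the lower reaction energy from the gas phase to the conductor-like model of toluene.

How often such an estimate holds was counted on some computed cases of the class; for further cases it may hold less often.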